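The case turns on which atoms carry which groups, and the drawing settles that much. The diazo compound `Clc1ccc([CH:5]=[N+:9]=[N-:8])cc1` has a chlorophenyl ring and one hydrogen on its carbon end, C5. The central nitrogen N9 bears the formal positive charge and the terminal nitrogen N8 the formal negative one. The alkyne `C[C:6]#[CH:4]` has a methyl group on C6 and a hydrogen on C4, and that methyl group is the one feature that tells its two carbons apart.

Two pairings of these ends are possible, and each path is named for what the methyl-bearing carbon meets. The substituted carbon at carbon path, `Clc1ccc([CH:5]=[N+:9]=[N-:8])cc1.C[C:6]#[CH:4]>>C[C:6]1=[CH:4][N:8]=[N:9][C@H:5]1c1ccc(Cl)cc1`, forms C5-C6 and N8-C4. The substituted carbon at nitrogen path, `Clc1ccc([CH:5]=[N+:9]=[N-:8])cc1.C[C:6]#[CH:4]>>C[C:6]1=[CH:4][C@H:5](c2ccc(Cl)cc2)[N:9]=[N:8]1`, forms C5-C4 and N8-C6. Each product is a five-membered ring built from the same five atoms. In both, C5-N9 drops to a single bond, and C4-C6, drawn triple in the alkyne, is drawn double in the ring. The products differ in where the two substituents end up. With C5 bonded to C6, the aryl ring and the methyl group sit on neighbouring ring atoms; with C5 bonded to C4, that hydrogen-bearing carbon stands between them.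

From these structures the forecaster reasoned that C5 would seek the alkyne carbon with the largest share of the empty frontier orbital. It reasoned that the methyl group would push that share onto C4 (probably a mistake, since it is the filled frontier orbital that a methyl group tends to shift there), and that N8 would then close onto C6. The forecaster thought that an aryl ring and a methyl group on adjacent ring atoms would be forced against each other at the saddle point. The forecaster expected that the substituted carbon at nitrogen path would have the lower barrier.

The level is ωB97M-V/def2-TZVP//B3LYP-D3(BJ)/def2-SVP in the gas phase, the energies are given in electronic energy and a barrier is counted from the separated molecules, unless something else is named. The blind forecast that the substituted carbon at nitrogen path would have the lower barrier does not hold: the barrier in electronic energy above the separated molecules at ωB97M-V/def2-TZVP//B3LYP-D3(BJ)/def2-SVP in the gas phase on the substituted carbon at nitrogen path, 17.5 kcal/mol, and that on the substituted carbon at carbon path, 18.0 kcal/mol, are about the same.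

At each saddle point the reacting atoms form a ring of five atoms. One optimised structure has 2.28 Å for C5-C6 and 2.23 Å for N8-C4 at the transition state of the substituted carbon at carbon path. Its counterpart has 2.22 Å for C5-C4 and 2.31 Å for N8-C6 at the transition state of the substituted carbon at nitrogen path.

Set side by side, the barrier in electronic energy above the separated molecules at ωB97M-V/def2-TZVP//B3LYP-D3(BJ)/def2-SVP in the gas phase of the substituted carbon at carbon path and that of the substituted carbon at nitrogen path lie 0.5 kcal/mol apart, which counts as about the same. The substituted carbon at nitrogen path and the substituted carbon at carbon path lie too close to name a winner.

What, then, distinguishes the two saddle points? The bond orders are of Wiberg's kind, in the IAO basis, at B3LYP-D3(BJ)/def2-SVP. On the progress of the new bonds, the mean share of their change in bond order that the two forming bonds have made at the transition state of the substituted carbon at nitrogen path, 27%, and that at the transition state of the substituted carbon at carbon path, 28%, are about the same. The transition state is early in both paths.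

The balance between the two new bonds within each saddle point is a separate question, and here the synchronicity at the transition state of the substituted carbon at carbon path, 0.96, is larger than that at the transition state of the substituted carbon at nitrogen path, 0.88. For the pair C5-C6 and N8-C4 in particular, C5-C6 and N8-C4 are about equally far along at the transition state of the substituted carbon at carbon path.

Beyond the saddle points lie the two rings, and the reaction energy in electronic energy between the separate, relaxed molecules of the two sides at ωB97M-V/def2-TZVP//B3LYP-D3(BJ)/def2-SVP in the gas phase on the substituted carbon at nitrogen path, -52.7 kcal/mol, and that on the substituted carbon at carbon path, -52.3 kcal/mol, are about the same. One last comparison stays with the barriers: the barrier in electronic energy above the separated molecules at B3LYP-D3(BJ)/def2-SVP in the gas phase on the substituted carbon at nitrogen path, 14.1 kcal/mol, and that on the substituted carbon at carbon path, 14.5 kcal/mol, are about the same.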